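I begin with what is drawn. The acetyl member is `c1ccc([N+:9](=[CH2:4])[O-:2])cc1.CC(=O)[C:8](C)=[CH2:3]>>CC(=O)[C@@:8]1(C)[CH2:4][N:9](c2ccccc2)[O:2][CH2:3]1`. The nitro member takes the same nitrone and pairs it with `[CH2:3]=[C:8](C)[N+](=O)[O-]`. In the nitrone, N9 carries the phenyl ring, with C4 as its methylene carbon and O2 as its oxygen. In the alkene, C3 is the methylene end. C8 carries a methyl group and the group that varies.

I fix the bonds next. C4-C8 forms. O2-C3 forms. C4-N9 drops to a single bond. C8-C3 drops to a single bond. The new ring runs C8, C4, N9, O2, C3: a ring of five atoms. I commit to one point: the change sits on C8, an atom that gains a bond. Acetyl stands there in one member, nitro in the other.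

Before any number, I take up the forecaster. The forecaster reasoned that the filled orbital of the nitrone would donate into the empty orbital of the alkene. It reasoned that a group lowering that empty orbital should lower the barrier. The forecaster judged nitro to be the stronger withdrawing group, and it expected C3 of the nitro alkene to be the more electrophilic end toward O2. The forecaster thought the approach to C8 would be no worse with nitro. The forecaster expected the nitro member to have the lower barrier and guessed the size of the gap.

Unless something else is named, an energy here is an electronic energy at ωB97M-V/def2-TZVP on geometries from B3LYP-D3(BJ)/def2-SVP in the gas phase and a barrier is counted from the separated molecules. On the order of the two barriers in the calculation, the blind forecast that the nitro member would have the lower barrier holds: the barrier in electronic energy above the separated molecules at ωB97M-V/def2-TZVP//B3LYP-D3(BJ)/def2-SVP in the gas phase for the nitro member, 4.8 kcal/mol, is lower than that for the acetyl member, 7.5 kcal/mol. The blind forecast of 3.0 kcal/mol for the gap by which the nitro member would lie below the other, both barriers taken in electronic energy above the separated molecules at ωB97M-V/def2-TZVP//B3LYP-D3(BJ)/def2-SVP in the gas phase, came out 0.3 kcal/mol too large, which counts as a hit. From acetyl to nitro on C8, the barrier in electronic energy above the separated molecules at ωB97M-V/def2-TZVP//B3LYP-D3(BJ)/def2-SVP in the gas phase of the nitro member lies 2.7 kcal/mol below that of the acetyl member.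

I turn to the transition states. Each member has an endo one, and the acetyl group is s-cis. Bond orders are Wiberg bond orders in the IAO basis, at B3LYP-D3(BJ)/def2-SVP. I ask about C4-C8, the bond made at the changed carbon. Then I ask about O2-C3, the bond made at the methylene end. I also want to know how evenly the two go. The two members are about the same in the C4-C8 distance, the O2-C3 distance, the mean share of their change in bond order that the two forming bonds have made and the synchronicity, all at the transition state. The transition state is early in both members.

Where does the step end? In the calculation, the reaction energy in electronic energy between the separate, relaxed molecules of the two sides at ωB97M-V/def2-TZVP//B3LYP-D3(BJ)/def2-SVP in the gas phase for the acetyl member, -35.0 kcal/mol, is higher than that for the nitro member, -38.4 kcal/mol.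

I take one more look at the two members. The barrier in electronic energy above the separated molecules at B3LYP-D3(BJ)/def2-SVP in the gas phase for the nitro member, -1.1 kcal/mol, is lower than that for the acetyl member, 1.6 kcal/mol.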